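Question: how high is the barrier for the addition of `C[C:6](=O)[OH:9]` across `C=[C:7]=[CH:5]C` to give `C=C(O)[C@H](C)C(C)=O`, and what does each level of theory make of it?

Answer. Two bonds form, C6-C5 and O9-C7, and one bond, C6-O9, breaks. Read from the labelled reaction `C[C:6](=O)[OH:9].C=[C:7]=[CH:5]C>>C=[C:7]([OH:9])[C@H:5](C)[C:6](C)=O`, C6 is the carbonyl carbon of the acid and O9 is the oxygen of its hydroxyl group. C7 is the central carbon of the allene, and C5 is the allene carbon that bears the methyl group. The acetyl group therefore ends on C5 and the hydroxyl group ends on C7, while the terminal methylene group keeps its double bond to C7. The bond C5-C7, drawn double in the allene, drops to a single bond in the product. At the saddle point the reacting atoms C6, O9, C7 and C5 form a ring of four atoms. The saddle point and the minima on both sides of it were optimised at B3LYP-D3(BJ)/def2-SVP in the gas phase, and every other level enters as a single point on those structures.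

Two things are open. How high is the saddle point for this exchange of bonds? By how much does the answer differ among the levels applied to these structures?

A convention is needed before any energy: energies are given in electronic energy at B3LYP-D3(BJ)/def2-SVP in the gas phase, unless something else is named, and a barrier is counted from the separated molecules. As for the height of the saddle point, keeping the structures of the saddle point and of the minima on both sides as B3LYP-D3(BJ)/def2-SVP gave them, the barrier in electronic energy above the separated molecules in the gas phase is 52.0 kcal/mol at B3LYP-D3(BJ)/def2-SVP, 58.4 kcal/mol at B3LYP/def2-SVP, 58.1 kcal/mol at M06-2X/def2-TZVP and 55.7 kcal/mol at ωB97M-V/def2-TZVP.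

The shifts against the level of the geometry come next, in the same order of levels. Without the dispersion term, in electronic energy in the gas phase, the change from B3LYP-D3(BJ)/def2-SVP to B3LYP/def2-SVP//B3LYP-D3(BJ)/def2-SVP raises the barrier, counted from the separated molecules, by 6.4 kcal/mol. For the next level, in electronic energy in the gas phase, the change from B3LYP-D3(BJ)/def2-SVP to M06-2X/def2-TZVP//B3LYP-D3(BJ)/def2-SVP raises the barrier, counted from the separated molecules, by 6.1 kcal/mol. For the last of the levels, in electronic energy in the gas phase, the change from B3LYP-D3(BJ)/def2-SVP to ωB97M-V/def2-TZVP//B3LYP-D3(BJ)/def2-SVP raises the barrier, counted from the separated molecules, by 3.7 kcal/mol.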